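Start with what you can read off the drawing, `C[C:9]#[CH:2].FC(F)(F)c1cccc([S:1][OH:6])c1>>C/[CH:9]=[CH:2]/[S@:1](c1cccc(C(F)(F)F)c1)=[O:6]`: on the alkyne, a methyl group sits on C9 and a single hydrogen on C2, while on the other molecule S1 carries a benzene ring and O6, and O6 carries H6.

As drawn, from left to right, this step is a syn addition of a sulfenic acid to an alkyne over five centres, giving the vinyl sulfoxide.

What are the molecules, then? On the left stands propyne, a three-carbon alkyne, with C9 as its inner alkyne carbon and C2 as its terminal one. Beside it you have the sulfenic acid, whose ring bears a trifluoromethyl group meta to S1. On the right stands one molecule, a sulfoxide in which S1 is bonded to the ring, to O6 and to C2.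

Which bonds are new? You find two: C9-H6 forms and C2-S1 forms. Which bond is gone? O6-H6 breaks, with H6 passing from O6 to C9. The triple bond between C9 and C2 is drawn as a double bond on the product side. The link from sulfur to oxygen, single in the acid, is drawn double in the product.

What sits at the two alkene carbons on the product side? C9 bears the methyl group and the former H6; C2 bears S1 and its own hydrogen. The methyl group and S1 are drawn trans across that double bond, and S1 is drawn as a stereocentre.

One set of geometries, optimised at B3LYP-D3(BJ)/def2-SVP, serves both levels; electronic energies in the gas phase are used throughout; each reaction energy is taken between the separate, relaxed molecules of the two sides. For this step the calculation gives a reaction energy of -22.7 kcal/mol at B3LYP-D3(BJ)/def2-SVP and of -29.2 kcal/mol at B3LYP-D3(BJ)/def2-TZVP, a shift of -6.5 kcal/mol. In this class, with 339 steps counted, the shift has its median at -6.0 kcal/mol; -6.6 kcal/mol to -4.5 kcal/mol holds eight of ten; this step is among those counted and lies inside that span. On a further step of the class, its reaction energy at B3LYP-D3(BJ)/def2-SVP less 6.0 kcal/mol stands for the one at B3LYP-D3(BJ)/def2-TZVP, give or take 1.5 kcal/mol, that span's farthest reach from its median; it is the shift's spread that the margin measures: how near either level comes to the true value is another matter. Applied to this step, the rule turns -22.7 kcal/mol into -28.7 kcal/mol (less 6.0 kcal/mol); at B3LYP-D3(BJ)/def2-TZVP the calculation gives -29.2 kcal/mol; the difference, 0.5 kcal/mol, is inside the margin; taken over unchanged, the value at B3LYP-D3(BJ)/def2-SVP would lie 6.5 kcal/mol from the one at B3LYP-D3(BJ)/def2-TZVP.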